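In `Cl[C:4]1=[C:5](Oc2ccccc2)[O:6][C:9](=[O:8])[C:3]1=[O:7]>>[O+:8]#[C-:9].Cl[C:4]([C:5](Oc1ccccc1)=[O:6])=[C:3]=[O:7]` two bonds have to break, O6-C9 and C9-C3, and none has to form between atoms that were apart. The ring of the reactant has five atoms, C3, C4, C5, O6 and C9, with chlorine on C4, the phenoxy group on C5, the exocyclic oxygen O7 on C3 and the exocyclic oxygen O8 on C9. Both ring bonds of C9 are lost, and C9 departs with O8 as a molecule of two atoms. C9-O8, a double bond in the ring, is drawn as a triple bond in carbon monoxide. O6 remains on C5, and O6-C5 rises to a double bond. C4-C5 drops to a single bond and C3-C4 rises to a double bond, so C3 ends up between C4 and O7 in a cumulated chain, with chlorine still on C4. The step drawn here, read from left to right, is a loss of carbon monoxide from a furan-2,3-dione to an alpha-oxoketene.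

The saddle point of this step and the minima on both sides were optimised at B3LYP-D3(BJ)/def2-SVP, and each other level named here is a single point on those geometries. How high is the barrier at the geometry's own level? What does each other level give for this one saddle point, and what for the energy between the two sides? How far does each barrier stand from the one at the geometry's own level? For all that comes next, the level is B3LYP-D3(BJ)/def2-SVP in the gas phase and the energies are given in electronic energy, unless something else is named; a barrier is counted from the reactant at its lowest located minimum.

The starting value is a barrier in electronic energy above the reactant at its lowest located minimum at B3LYP-D3(BJ)/def2-SVP in the gas phase that comes to 21.1 kcal/mol. Among the single points, the first to name is a barrier in electronic energy above the reactant at its lowest located minimum at B3LYP/def2-SVP//B3LYP-D3(BJ)/def2-SVP in the gas phase that comes to 19.6 kcal/mol. Another functional on the same basis set brings a barrier in electronic energy above the reactant at its lowest located minimum at PBE0-D3(BJ)/def2-SVP//B3LYP-D3(BJ)/def2-SVP in the gas phase that comes to 27.2 kcal/mol. A third functional on that basis set yields a barrier in electronic energy above the reactant at its lowest located minimum at ωB97X-D/def2-SVP//B3LYP-D3(BJ)/def2-SVP in the gas phase that comes to 25.3 kcal/mol. The same functional on the second basis set of this series has a barrier in electronic energy above the reactant at its lowest located minimum at ωB97X-D/def2-TZVP//B3LYP-D3(BJ)/def2-SVP in the gas phase that comes to 22.5 kcal/mol. A fourth functional on that second basis set supplies a barrier in electronic energy above the reactant at its lowest located minimum at ωB97M-V/def2-TZVP//B3LYP-D3(BJ)/def2-SVP in the gas phase that comes to 20.3 kcal/mol.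

Now the two sides of the step, the furan-2,3-dione on the left and carbon monoxide with the alpha-oxoketene on the right. The starting value here is a reaction energy in electronic energy between the separate, relaxed molecules of the two sides at B3LYP-D3(BJ)/def2-SVP in the gas phase that comes to 13.4 kcal/mol. The first single point has a reaction energy in electronic energy between the separate, relaxed molecules of the two sides at B3LYP/def2-SVP//B3LYP-D3(BJ)/def2-SVP in the gas phase that comes to 8.5 kcal/mol. The second functional on that basis set brings a reaction energy in electronic energy between the separate, relaxed molecules of the two sides at PBE0-D3(BJ)/def2-SVP//B3LYP-D3(BJ)/def2-SVP in the gas phase that comes to 21.3 kcal/mol. The third yields a reaction energy in electronic energy between the separate, relaxed molecules of the two sides at ωB97X-D/def2-SVP//B3LYP-D3(BJ)/def2-SVP in the gas phase that comes to 14.0 kcal/mol. On the second basis set, that same functional has a reaction energy in electronic energy between the separate, relaxed molecules of the two sides at ωB97X-D/def2-TZVP//B3LYP-D3(BJ)/def2-SVP in the gas phase that comes to 8.8 kcal/mol. The fourth functional supplies a reaction energy in electronic energy between the separate, relaxed molecules of the two sides at ωB97M-V/def2-TZVP//B3LYP-D3(BJ)/def2-SVP in the gas phase that comes to 6.8 kcal/mol.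

Back to the saddle point: how far does each single point stand from the geometry's own level? Taking the levels in the order used so far, in electronic energy in the gas phase, the change from B3LYP-D3(BJ)/def2-SVP to B3LYP/def2-SVP//B3LYP-D3(BJ)/def2-SVP lowers the barrier, counted from the reactant at its lowest located minimum, by 1.5 kcal/mol. For the second functional, in electronic energy in the gas phase, the change from B3LYP-D3(BJ)/def2-SVP to PBE0-D3(BJ)/def2-SVP//B3LYP-D3(BJ)/def2-SVP raises the barrier, counted from the reactant at its lowest located minimum, by 6.1 kcal/mol. For the third, in electronic energy in the gas phase, the change from B3LYP-D3(BJ)/def2-SVP to ωB97X-D/def2-SVP//B3LYP-D3(BJ)/def2-SVP raises the barrier, counted from the reactant at its lowest located minimum, by 4.2 kcal/mol. With that functional on the second basis set, in electronic energy in the gas phase, the change from B3LYP-D3(BJ)/def2-SVP to ωB97X-D/def2-TZVP//B3LYP-D3(BJ)/def2-SVP raises the barrier, counted from the reactant at its lowest located minimum, by 1.4 kcal/mol. Finally, in electronic energy in the gas phase, the change from B3LYP-D3(BJ)/def2-SVP to ωB97M-V/def2-TZVP//B3LYP-D3(BJ)/def2-SVP moves the barrier, counted from the reactant at its lowest located minimum, by 0.8 kcal/mol, which counts as about the same.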